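Two bonds have to be made in `N#Cc1ccc([N:6]=[N+:1]=[N-:9])cc1.FC(F)(F)C[C:8]#[CH:7]>>N#Cc1ccc(-[n:6]2[n:1][n:9][cH:7][c:8]2CC(F)(F)F)cc1`: N6-C8 and N9-C7. N6 is the end of the three-nitrogen chain that bears the benzene ring with its cyano group, and N9 is the other end of that chain, with N1 between them. C8 carries the trifluoroethyl group, and C7 carries a hydrogen. The product holds a new five-membered ring, and N1-N9 and C8-C7 both stand inside it as ring bonds. As drawn, from left to right, this step is a 1,3-dipolar cycloaddition of an azide to an alkyne.

How high is the barrier at the saddle point of this step? How far does that number move from one kind of energy to the next? What do other levels of theory give on the same structures, and what does a continuum solvent do to the barrier? Unless the sentence names something else, read every energy as electronic energy at ωB97M-V/def2-TZVP on geometries from B3LYP-D3(BJ)/def2-SVP in the gas phase and every barrier as measured from the separated molecules. On that footing the calculation gives a 20.3 kcal/mol barrier above the separated molecules, in electronic energy at ωB97M-V/def2-TZVP//B3LYP-D3(BJ)/def2-SVP in the gas phase.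

Zero-point energy is the first term to enter, and the step then has a 20.9 kcal/mol barrier above the separated molecules, in electronic energy with zero-point energy at ωB97M-V/def2-TZVP//B3LYP-D3(BJ)/def2-SVP in the gas phase. Enthalpy is the next term, with a 20.6 kcal/mol barrier above the separated molecules, in enthalpy at ωB97M-V/def2-TZVP//B3LYP-D3(BJ)/def2-SVP in the gas phase. Free energy comes next, and the step shows a 33.1 kcal/mol barrier above the separated molecules, in free energy (harmonic, 1 atm) at ωB97M-V/def2-TZVP//B3LYP-D3(BJ)/def2-SVP in the gas phase. The barrier, counted from the separated molecules, rises by 12.8 kcal/mol when free energy (harmonic, 1 atm) takes the place of electronic energy at B3LYP-D3(BJ)/def2-SVP in the gas phase. The treatment of low modes after Grimme gives each vibration an entropy between that of a harmonic oscillator and that of a free rotor, closer to the rotor the softer the vibration, while zero-point energy and enthalpy stay harmonic. With that treatment the saddle point carries a 34.8 kcal/mol barrier above the separated molecules, in free energy (low modes after Grimme, 1 atm) at ωB97M-V/def2-TZVP//B3LYP-D3(BJ)/def2-SVP in the gas phase. The standard state is the remaining term, and it brings a 31.2 kcal/mol barrier above the separated molecules, in free energy (harmonic, 1 M) at ωB97M-V/def2-TZVP//B3LYP-D3(BJ)/def2-SVP in the gas phase beside a 32.9 kcal/mol barrier above the separated molecules, in free energy (low modes after Grimme, 1 M) at ωB97M-V/def2-TZVP//B3LYP-D3(BJ)/def2-SVP in the gas phase.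

The structures can stay as they are while the method changes. In the calculation, keeping the structures of the saddle point and of the minima on both sides as B3LYP-D3(BJ)/def2-SVP gave them, the barrier in electronic energy above the separated molecules in the gas phase is 13.8 kcal/mol at B3LYP-D3(BJ)/def2-SVP, 11.9 kcal/mol at B3LYP-D3(BJ)/6-31G(d), 19.7 kcal/mol at ωB97X-D/6-311+G(d,p) and 20.3 kcal/mol at ωB97M-V/def2-TZVP. Set against the level of the geometries, from B3LYP-D3(BJ)/def2-SVP to B3LYP-D3(BJ)/6-31G(d)//B3LYP-D3(BJ)/def2-SVP the barrier, counted from the separated molecules, falls by 1.9 kcal/mol; both barriers are in electronic energy in the gas phase. For the second comparison, from B3LYP-D3(BJ)/def2-SVP to ωB97X-D/6-311+G(d,p)//B3LYP-D3(BJ)/def2-SVP the barrier, counted from the separated molecules, rises by 5.9 kcal/mol; both barriers are in electronic energy in the gas phase.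

A continuum around the molecules is the setting that remains, with two models for each of two solvents. For one solvent, at B3LYP-D3(BJ)/def2-SVP, in electronic energy, a conductor-like polarizable continuum model of toluene in place of the gas phase moves the barrier, counted from the separated molecules, by 1.0 kcal/mol: the two values count as about the same. With the second model of that solvent, at B3LYP-D3(BJ)/def2-SVP, in electronic energy, the SMD (solvation model based on density) continuum model of toluene in place of the gas phase moves the barrier, counted from the separated molecules, by 0.0 kcal/mol: the two values count as about the same. For the other solvent, at B3LYP-D3(BJ)/def2-SVP, in electronic energy, a conductor-like polarizable continuum model of acetonitrile in place of the gas phase raises the barrier, counted from the separated molecules, by 1.7 kcal/mol. With its second model, at B3LYP-D3(BJ)/def2-SVP, in electronic energy, the SMD (solvation model based on density) continuum model of acetonitrile in place of the gas phase moves the barrier, counted from the separated molecules, by 0.5 kcal/mol: the two values count as about the same.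

Past the saddle point the path runs to the ring of `N#Cc1ccc(-n2nncc2CC(F)(F)F)cc1`. The step has a -61.9 kcal/mol reaction energy between the minima at the two ends of the path, in electronic energy at B3LYP-D3(BJ)/def2-SVP in the gas phase. The path shows a -64.1 kcal/mol reaction energy between the minima at the two ends of the path, in electronic energy at ωB97M-V/def2-TZVP//B3LYP-D3(BJ)/def2-SVP in the gas phase.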